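In `c1(c(n(CCCC)ccc1-c1ccc(c(c1)F)O[c:3]1cc(C)n[cH:4][cH:5]1)=O)C#N.[CH3:7]>>c1cn(CCCC)c(c(C#N)c1-c1ccc(O[C:3]2C=C(N=[CH:4][C@@H:5]2[CH3:7])C)c(F)c1)=O`, the forecaster thought of a methyl radical adding to a ring carbon of the methyl-substituted pyridine. What happens here is an addition of a small carbon radical to a carbon of a six-membered aromatic ring. As drawn, C5-C7 is the one new bond, and C5 keeps its hydrogen in the product.

The forecaster reasoned that C5 would turn tetrahedral and that the ring would give up its aromatic character. The unpaired electron was expected to spread over C3, C4 and the methyl-bearing ring carbon. The aryloxy oxygen on C3 should then give the developing radical some stabilisation through its lone pair. The ring methyl group should help slightly as well. The forecaster judged that the ring nitrogen would offer little direct benefit, since it would bear no spin. The forecaster assumed small polar effects, since it pictured C5 as fairly electron-rich for a pyridine carbon and the methyl radical as nearly neutral. The forecaster reasoned that the free energy barrier would combine an electronic part, a zero-point increment and the entropy cost of bringing two separate species together at the standard state. Soft modes of the transition state should offset part of that cost. The forecaster concluded that the addition would release energy while paying for the lost aromatic ring, and it expected a long forming bond at the saddle point.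

OrbMol v2 (a neural network potential) supplied both geometries and energies. Gas-phase free energy (298 K and 1 atm, Grimme's treatment of low modes) is meant, measured from the isolated molecules.

The ring of the substrate gives the baseline, with a C3-C5 distance of 1.39 Å in the path's first minimum next to C5-C4 measuring 1.38 Å at the reactant end. The saddle point has C5-C7 at 2.19 Å in the transition structure. The forecast of 2.29 Å for C5-C7 proved 0.10 Å too long. The two ring bonds at C5 appear in the transition state with C3-C5 at 1.41 Å in the transition structure and C5-C4 measuring 1.41 Å at the transition state. The product structure has C5-C7 of length 1.54 Å at the product end, and its ring bonds at C5 show C3-C5 of length 1.49 Å in the path's last minimum and C5-C4 measuring 1.50 Å at the product end of the path.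

The step as a whole comes with a reaction energy of -3.4 kcal/mol between the isolated, relaxed molecules of both sides. The remaining question is the height of the saddle point, and the calculation answers with a barrier of 19.5 kcal/mol. The blind guess of 16.5 kcal/mol for the barrier lay 3.0 kcal/mol too low. The path was followed from one starting conformer. The potential was built to copy ωB97M-V in def2-TZVPD. A shift fitted to DFT on similar steps raised the energy of the separated reactants by four tenths of a kcal/mol.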